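`COC(=O)[C@@]1(OC(C)=O)C[C@H:7]2[CH:6]=[N:2][C@@H:4]1[N:5]=[N:3]2`

Notes on this one, straight from the drawing: C4 and C7 each carry one hydrogen, the ring carbon bonded to C4 bears a methyl ester group and an acetoxy group, and a methylene carbon is the neighbour of C7: `COC(=O)[C@@]1(OC(C)=O)C[C@H:7]2[CH:6]=[N:2][C@@H:4]1[N:5]=[N:3]2>>COC(=O)[C@@]1(OC(C)=O)C[CH:7]=[CH:6][N:2]=[CH:4]1.[N:3]#[N:5]`.

As drawn, from left to right, this step is a retro-Diels-Alder loss of dinitrogen from the bicyclic adduct of an azine and an alkene.

The left side is one molecule, `COC(=O)[C@@]1(OC(C)=O)C[C@H:7]2[CH:6]=[N:2][C@@H:4]1[N:5]=[N:3]2`, a bicycle with C4 and C7 as its bridgeheads. Three bridges of two atoms join them: N5 and N3, double-bonded to each other; N2 and C6, double-bonded to each other; and the carbon with the two oxygen groups plus the methylene carbon. The right side has two molecules. One is `COC(=O)[C@]1(OC(C)=O)[CH:4]=[N:2][CH:6]=[CH:7]C1`, a six-membered ring of five carbons and one nitrogen, N2. The other is `[N:3]#[N:5]`, dinitrogen, made up of N3 and N5.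

Two bonds break: C7-N3 and N5-C4. No pair of atoms that was unbonded on the left is bonded on the right; the new bonding lies between atoms that are already neighbours. C7-C6 rises to a double bond. C4-N2 rises to a double bond. N2-C6 drops to a single bond. N3-N5, drawn double on the left, is drawn triple on the right. The chain C7, C6, N2, C4 now runs double, single, double.

Neither the ester group nor the acetoxy group sits on a reacting atom; their shared carbon is one bond from C4 and two bonds from C7. The left side has three stereocentres as drawn, at C4, C7 and that carbon; the right side has one, at that carbon. No atom on either side has a formal charge.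

The geometries come from B3LYP-D3(BJ)/def2-SVP and stay the same at both levels; by reaction energy is meant the difference between the separate, relaxed molecules of the two sides; the energies are electronic, in the gas phase.

The reaction energy of this step is -29.6 kcal/mol at B3LYP-D3(BJ)/def2-SVP, -32.3 kcal/mol at ωB97M-V/def2-TZVP, a shift of -2.7 kcal/mol.

Among the 538 steps counted for this class, the shift has its median at -3.1 kcal/mol; -3.6 kcal/mol to -2.4 kcal/mol holds eight of ten; this step, one of those counted, lies inside that span.

With a further step of this class in hand, take 3.1 kcal/mol off the value at B3LYP-D3(BJ)/def2-SVP, and the result estimates that step's reaction energy at ωB97M-V/def2-TZVP, with a margin of 0.7 kcal/mol, as far as that span reaches from the median; that margin is on the change of level alone.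

For this step the rule yields -29.6 kcal/mol less 3.1 kcal/mol, that is -32.7 kcal/mol; the calculation at ωB97M-V/def2-TZVP has -32.3 kcal/mol, 0.4 kcal/mol away, inside the margin.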